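What can be worked out about this step from the structures alone, and how close does that come to the calculation?

Let us take it slowly, and begin with what the forecaster could see: the structures, the bonds that change, the level of theory and the medium. It could see no number from the calculation, neither an energy nor a length. Here is the reaction as it stood in front of the forecaster: `CC(C)/[CH:2]=[S+:8]/[O-:9].C/[CH:7]=[CH:5]/C=O>>CC(C)[C@H:2]1[S:8][O:9][C@H:7](C)[C@H:5]1C=O`.

As drawn, from left to right, this step is a 1,3-dipolar cycloaddition of a sulfine (a thiocarbonyl oxide) to an alkene.

Partner A is `CC(C)/[CH:2]=[S+:8]/[O-:9]`, which bears C2, S8 and O9, and partner B is `C/[CH:7]=[CH:5]/C=O`, which bears C5 and C7.

Read the drawing atom by atom. In partner A, C2 carries the isopropyl group and a double bond to S8, and S8 carries O9. In partner B, C5 and C7 share the double bond; C7 carries a methyl group and C5 carries the aldehyde group. Across the arrow, C2-C5 and O9-C7 form. C2-S8 drops to a single bond, and C5-C7 drops to a single bond. The atoms C2, S8, O9, C7 and C5 make up the product's ring of five atoms. The arrangement on this path is endo, with the aldehyde's carbonyl group s-trans to the reacting C5-C7 double bond.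

Now follow the forecaster's reasoning. The forecaster expected C2-C5 to be the more advanced bond, since it would join two carbons and the aldehyde group should activate one of them; that last premise is probably mistaken, as the aldehyde chiefly activates the far carbon of the alkene, C7. The forecaster reasoned that O9 would be approaching a methyl-bearing carbon, and that this heteroatom bond should be intrinsically longer and later, but the premise about length is mistaken: a C-O bond is intrinsically shorter than a C-C bond. The forecaster thought that both distances would still be far from their final values, and that the reactants would be only partly pyramidalized. The forecaster concluded that the transition state should lie in the middle of the path. The forecaster judged that the electron-poor alkene should pull the barrier down, while the substituents on both termini and the lost conjugation should push it up.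

Keep those expectations in mind while we turn to the calculation, one question at a time. Start with the saddle point itself, which has a single imaginary frequency of 399i cm-1. The path has a single stage. C2-C5 makes up 46% of the stretching of the two forming bonds in the imaginary mode, and O9-C7 makes up 54% of the stretching of the two forming bonds in the imaginary mode.

Next, the distances. At the carbon end of the new ring, the optimised structure has C2-C5 at 2.33 Å at the transition state, against C2-C5 at 1.56 Å at the product end of the path. The blind forecast of 2.15 Å for C2-C5 at the transition state was 0.18 Å too short.

At the oxygen end, the structure has O9-C7 at 1.95 Å, against O9-C7 at 1.43 Å at the product end of the path. The blind forecast of 2.30 Å for O9-C7 at the transition state was 0.35 Å too long.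

Lengths alone leave open how far the bonding has come, and for that we need a measure. For this question, bond orders are Wiberg bond orders in the IAO basis and charges are IAO charges, at B3LYP-D3(BJ)/def2-SVP. The two new contacts carry a bond order of 0.31 for C2-C5 at the transition state and a bond order of 0.43 for O9-C7. Around the ring, the other three bonds show a bond order of 1.34 for C2-S8, a bond order of 1.37 for C5-C7 and a bond order of 1.08 for S8-O9. C2-C5 has made 32% of its change in bond order, and O9-C7 has made 45% of its change in bond order. The forecaster's guess that C2-C5 would be the more advanced bond does not hold: O9-C7 is ahead. The two forming bonds have made 38% of their change in bond order on average. The blind forecast that the transition state would be central does not hold: the saddle point is early.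

What about the electrons? On the oxygen, the calculation has O9 with a charge of -0.80 e at the reactant end of the path, against O9 with a charge of -0.67 e at the transition state. On the sulfine carbon, it has C2 with a charge of -0.35 e at the reactant end of the path, against C2 with a charge of -0.23 e at the transition state. Taking each molecule as a whole, the saddle point has a net charge of 0.02 e on partner A at the transition state and a net charge of -0.02 e on partner B at the transition state. Turning to the frontier orbitals, the gap from the HOMO of partner A to the LUMO of partner B at B3LYP-D3(BJ)/def2-SVP, 5.0 eV, and the gap from the HOMO of partner B to the LUMO of partner A at B3LYP-D3(BJ)/def2-SVP, 5.0 eV, are about the same.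

That leaves the energies, and they need a convention. Here, barriers are counted from the separated molecules; unless something else is named they are given in electronic energy, in the gas phase, at ωB97M-V/def2-TZVP//B3LYP-D3(BJ)/def2-SVP. Between the two ends of the step stands a reaction energy in electronic energy between the separate, relaxed molecules of the two sides at ωB97M-V/def2-TZVP//B3LYP-D3(BJ)/def2-SVP in the gas phase that comes to -31.0 kcal/mol.

Now split the climb between the two partners and their contact: the 14.2 kcal/mol of electronic energy to distort partner A, the 9.9 kcal/mol of electronic energy to distort partner B and the electronic interaction energy of -20.8 kcal/mol between them add up to the barrier of 3.3 kcal/mol in electronic energy above the separated molecules at B3LYP-D3(BJ)/def2-SVP in the gas phase.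

For the height itself, the calculation arrives at a barrier in electronic energy above the separated molecules at ωB97M-V/def2-TZVP//B3LYP-D3(BJ)/def2-SVP in the gas phase that comes to 15.2 kcal/mol. The blind forecast of 16.0 kcal/mol for the barrier in electronic energy above the separated molecules at ωB97M-V/def2-TZVP//B3LYP-D3(BJ)/def2-SVP in the gas phase was 0.8 kcal/mol too high, which counts as a hit.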